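`Oc1n[c:8]([NH2:3])[n:4][nH]1`

N4-H3 has to be made and N3-H3 broken, in `Oc1n[c:8]([NH2:3])[n:4][nH]1>>O[c+]1[n-][c+:8]([NH-:3])[nH:4][nH]1`. The steps classed with this one are steps that start from one molecule, taken from two public data sets and computed anew; they share one pattern of bonds with it: a hydrogen-nitrogen bond forms and a hydrogen-nitrogen bond breaks. The class takes in which changing bonds share an atom and leaves out all else in a structure; in size the members go up to 10 non-hydrogen atoms. The reactant is one neutral molecule: a five-membered ring of two carbons and three nitrogens, with an amino group on one carbon and a hydroxy group on the other. C8 is the carbon with the amino group. Its exocyclic neighbour N3 bears two hydrogens, one of them H3. In the ring, C8 is bonded to N4 and to a second nitrogen that bears no hydrogen. N4 bears no hydrogen either, and its other ring neighbour is a nitrogen with a hydrogen on it. N3 and N4 are both bonded to C8, so H3 passes between two nitrogens on one carbon, from the amino group onto the ring. At the saddle point H3, N3, C8 and N4 make up a ring of four atoms. New in the product is N4-H3, which puts hydrogens on two bonded ring nitrogens. N3 keeps one hydrogen and is drawn with a negative charge, C8 with a positive one; the carbon with the hydroxy group is drawn positive too, and the nitrogen between the two carbons negative, four formal charges on a neutral molecule. Counted from the minimum at the reactant end of the path: electronic energies, gas phase, geometries from B3LYP-D3(BJ)/def2-SVP throughout. At B3LYP/def2-SVP this step's barrier is 63.9 kcal/mol, at B3LYP-D3(BJ)/def2-SVP 63.8 kcal/mol: a move by -0.1 kcal/mol. Among the 75 steps of its class computed alike the median move is +0.1 kcal/mol; between -0.2 kcal/mol and +0.4 kcal/mol lie eight of ten: this step lies inside that span. In the median the class hardly moves, by +0.1 kcal/mol: what matters is the allowance; what carries over to a next step computed alike is the barrier at B3LYP/def2-SVP plus the class's median, with an allowance of 0.3 kcal/mol, as an estimate of the barrier at B3LYP-D3(BJ)/def2-SVP: in the class itself that held for eight of ten or more of the steps. This step itself: 63.9 kcal/mol at B3LYP/def2-SVP against 63.8 kcal/mol at B3LYP-D3(BJ)/def2-SVP, 0.1 kcal/mol apart; with the median added 64.0 kcal/mol, 0.2 kcal/mol apart: within the allowance; for this one step adding the median widens the miss. This step is one of the 75 steps counted.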